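Let us put the step on the board: `COc1cccc([C:9]#[N+:5][N-:6][C:4](C2CC2)=[O:1])c1>>COc1cccc(-[c:9]2[n:5][n:6][c:4](C3CC3)[o:1]2)c1`. We begin with what sits around the atoms that matter. C9 carries an aryl ring with a methoxy group on it, and it is drawn with a triple bond to N5, which bears a formal plus charge. Next along the chain, N6 bears a formal minus charge and is joined to C4. C4 carries a cyclopropyl group and a double bond to O1. On the right-hand side we have a five-membered ring, with the aryl group and the cyclopropyl group on its two carbons.

The step drawn here, read from left to right, is a ring closure of an N-acyl nitrile imine to a 1,3,4-oxadiazole.

Reading across the drawing, we find one new bond: C9-O1 forms, and it closes the ring. No bond breaks as drawn. C4-O1 drops to a single bond, and N6-C4 gains double-bond character. C9-N5 is drawn triple on the left and stands inside the ring on the right.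

That leaves us with several open questions. How close are C9 and O1 at the saddle point? How far has each of these bonds moved there? What happens to the charges at the two ends of the new bond? How high is the climb, and where does the step end?

We take distance to start with. The optimised saddle point has C9-O1 at 2.30 Å at the transition state, and the product has C9-O1 at 1.37 Å at the product end of the path.

Now for the bonds. The charges are IAO charges and the bond orders are of Wiberg's kind, in the IAO basis, at B3LYP-D3(BJ)/def2-SVP. For the new bond, the calculation has C9-O1 with a bond order of 0.21 at the transition state, and C9-O1 stands at 17% of its change in bond order. Around it, the saddle point shows N6-C4 with a bond order of 1.20, C9-N5 with a bond order of 2.20 and C4-O1 with a bond order of 1.60. The transition state is early, and the path runs in one stage.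

What of the charges? The carbon end of the new bond carries 0.10 e on C9 at the reactant end of the path, and then 0.19 e on C9 at the transition state. The oxygen end carries -0.49 e on O1 at the reactant end of the path, and then -0.47 e on O1 at the transition state.

We can turn to the height of the climb. What follows is free energy (harmonic, 1 M) at ωB97X-D/def2-TZVP on geometries from B3LYP-D3(BJ)/def2-SVP in the gas phase, with each barrier counted from the reactant at its lowest located minimum, wherever nothing else is named. For this ring closure we find an 8.3 kcal/mol barrier above the reactant at its lowest located minimum, in free energy (harmonic, 1 M) at ωB97X-D/def2-TZVP//B3LYP-D3(BJ)/def2-SVP in the gas phase.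

Where does the step end? The path from the open chain to the ring comes out with a -32.5 kcal/mol reaction energy between the reactant and the product, each at its lowest located minimum, in free energy (harmonic, 1 M) at ωB97X-D/def2-TZVP//B3LYP-D3(BJ)/def2-SVP in the gas phase.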